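`[N-:3]=[N+:1]=[O:8].CC(C)(C)OC(=O)[C:6](C)=[CH2:2]>>CC(C)(C)OC(=O)[C@:6]1(C)[O:8][N:1]=[N:3][CH2:2]1`

`[N-:3]=[N+:1]=[O:8].COC(OC)[C:6](C)=[CH2:2]>>COC(OC)[C@:6]1(C)[O:8][N:1]=[N:3][CH2:2]1`

One class holds both reactions shown: taken from left to right as drawn, either one is a 1,3-dipolar cycloaddition of nitrous oxide to an alkene.

Both reactions have nitrous oxide on the left-hand side, with the terminal nitrogen N3 joined to the central nitrogen N1, which also carries O8. Beside it stands an alkene whose double bond C6-C2 links a methylene end, C2, to C6, and C6 bears a methyl group. The right-hand side of each reaction is one molecule with a ring of five atoms, running O8, N1, N3, C2, C6. That side has two bonds that the left-hand side lacks, O8-C6 and N3-C2. O8-N1 drops to a single bond, C6-C2 drops to a single bond, and the formal charges on N3 and N1 are gone. One group is changed from one member to the other. In the tert-butoxycarbonyl member, C6 carries a carbonyl carbon bearing a tert-butoxy oxygen; in the dimethoxymethyl member, C6 carries a carbon with one hydrogen and two methoxy groups. On the left-hand side this group stands on C6 as an alkene carbon. On the right-hand side it stands on C6 as a ring carbon, an atom whose bonds change, now bonded to O8.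

Neither kind of energy has structures of its own: structures and harmonic frequencies are those of B3LYP-D3(BJ)/def2-SVP; a difference of 1.0 kcal/mol or less is too close to call; above that, the lower reaction energy is the more negative or less positive one; one definition serves both members: right-hand side less left-hand side, taken between the separate, relaxed molecules of the two sides; only the kind of energy changes; level and medium stay B3LYP-D3(BJ)/def2-SVP and the gas phase; the conditions behind a free energy are an ideal gas at 1 atm for each molecule, and 298.15 K; a product that is one molecule has less free motion than the two reactants had, and only the free energy counts that loss of entropy.

The tert-butoxycarbonyl member has a reaction energy of -5.6 kcal/mol in electronic energy, the dimethoxymethyl member one of -11.5 kcal/mol: the dimethoxymethyl member is lower in reaction energy by 5.9 kcal/mol.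

In free energy the tert-butoxycarbonyl member shows a reaction energy of 8.1 kcal/mol, the dimethoxymethyl member one of 2.7 kcal/mol; the difference comes to 5.4 kcal/mol, and the lower value belongs to the dimethoxymethyl member.

Run the dimethoxymethyl member's reaction forwards and the tert-butoxycarbonyl member's backwards, on paper: the energy of that exchange is the dimethoxymethyl member's reaction energy less the tert-butoxycarbonyl member's.

As the kind of energy changes, the tert-butoxycarbonyl member's reaction energy shifts by +13.7 kcal/mol, the dimethoxymethyl member's by +14.2 kcal/mol; with its sign, the difference is -5.9 kcal/mol before and -5.4 kcal/mol after the change, 0.5 kcal/mol apart.

Within the class (242 counted pairs from 211 reactions), a pair's difference changes by a median of 0.4 kcal/mol, against 14.5 kcal/mol for a reaction energy alone, both as sizes; in eight pairs out of ten the change is 0.9 kcal/mol or less; ranking is possible in electronic energy for 177 pairs: in free energy the ranking comes out the same in 162, opposite in none, too close to call in 15; the pairs counted for the class include this pair.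

For a pair of the class that was not counted, carry the difference in electronic energy over unchanged; eight times out of ten the difference in free energy lies within 0.9 kcal/mol of that; in 162 of the 177 ranked pairs the lower member stays the same; a difference changes by 0.4 kcal/mol in the median, a reaction energy on its own shifts by 14.5 kcal/mol: at least twice as much; the accuracy of the harmonic treatment is not what these counts test.

For this pair the rule is off by 0.5 kcal/mol, a miss within the 0.9 kcal/mol that covers eight pairs in ten; the dimethoxymethyl member stays the lower member, in electronic energy and in free energy.

How often such an estimate holds was counted on some computed cases of the class; for further cases it may hold less often.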